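`CC(=O)Nc1nc(C)nc2c1[cH:11][c:4](-[c:12]1[c:8]([Cl:7])ccc[c:10]1[Cl:6])[c:2]([NH:3][C:9](C)=O)[n:5]2`

From the acetamido group at the far end, the drawing crosses a pyrimidine ring bearing a methyl group and enters the fused pyridine ring, where C4 carries a phenyl ring through the bond C4-C12. The step is the passage of two joined aromatic rings through one plane. Around C4-C12, C11 bears a hydrogen, C2 bears a nitrogen substituent, C10 bears a chlorine and C8 bears a chlorine. One ring bears like groups on both sides of the axis, so a turn in the opposite sense brings the same kinds of group together. On the pyridine ring, N3 links C2 to the acetyl carbon C9, and C2 stands next to the ring nitrogen N5. We ran OrbMol v2, a neural network potential.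

The forecast, made from the drawing alone, counted both chlorines and N3 as occupied ortho sites and left only the hydrogen on C11 as the easy neighbour. It placed the phenyl ring nearly perpendicular to the bicycle at the start, reasoning that conjugation across C4-C12 gains little against the cost of pressing a chlorine toward its neighbour, and it allowed a slight departure because the amide hydrogen on N3 can lean toward a chlorine or the ring face. It kept the amide in its preferred arrangement, with C9 and the carbonyl turned toward N5 and the hydrogen on N3 pointing at the phenyl ring, so that the chlorine on C10 meets a nitrogen with a hydrogen instead of the bulky acetyl. For the flat passage it paired two simultaneous contacts, the chlorine on C10 against N3 and its hydrogen, and the chlorine on C8 against the hydrogen on C11. It judged the first contact the harder one, softened by a weak attraction between hydrogen and chlorine and by a slight twisting of the amide. It also pictured the rings bending apart and C4-C12 stretching. Comparison with biaryls of the same ortho pattern then led it to a substantial barrier, below that of systems with every ortho site filled.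

Barriers start at the start and are given as gas-phase electronic energy, unless said otherwise. The calculation places the turn at a saddle point 32.9 kcal/mol above the start in electronic energy. Only one starting conformer was followed. The forecast of 21.0 kcal/mol for the barrier was 11.9 kcal/mol too low. The same step carries a barrier of 34.2 kcal/mol in Grimme's free energy at 298 K. The step ends 4.5 kcal/mol above its start in electronic energy, and the free energy of the step comes to 3.8 kcal/mol. The way back meets a return barrier of 28.4 kcal/mol in electronic energy. At the saddle point C2 faces C10 and C11 faces C8. At the saddle point the twist of one ring against the other comes to 19°; it is about 65° before the turn and about 85° after the turn. The guess for the twist at the start, 80°, lay about 15° too wide. At the saddle point the torsion angle C2-C4-C12-C8 comes to 161°. On the edge where C2 faces C10, the closest contact at the saddle point is N3···Cl6 at 2.89 Å. On the edge where C11 faces C8, the closest contact at the saddle point is H11···Cl7 at 2.40 Å. C4-C12 reads 1.50 Å at the saddle point, against 1.48 Å before the turn and 1.49 Å after the turn. A turn about N3-C2 comes with the motion. The potential was fitted to ωB97M-V/def2-TZVPD.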